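Which bonds have to be made, and which broken, in `C[C:5]#[N+:3][CH2-:9].COc1cccc([C:1]#[C:7]C)c1>>COc1cccc([C:1]2=[C:7](C)[C:5](C)=[N:3][CH2:9]2)c1`? As drawn, from left to right, this step is a 1,3-dipolar cycloaddition of a nitrile ylide to an alkyne. Two bonds have to be made, C5-C7 and C9-C1, and the drawing breaks none outright.

What are you looking at on the left? One molecule is the nitrile ylide `[CH2-:9][N+:3]#[C:5]C`. Take its three reacting atoms in turn: C5 bears a methyl group and is triply bonded to N3, N3 carries the formal positive charge, and C9 is a methylene end with the formal negative charge. The other molecule is the alkyne `C[C:7]#[C:1]c1cccc(OC)c1`, in which C1 and C7 share the triple bond. C1 bears the aryl group, a benzene ring with a methoxy group meta to the alkyne, and C7 bears a methyl group.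

Which carbon bonds to which? As drawn, C5 of the ylide bonds to the methyl-bearing C7, and the methylene end C9 bonds to the aryl-bearing C1.

And what do you get? You get `COc1cccc([C:1]2=[C:7](C)[C:5](C)=[N:3][CH2:9]2)c1`, with a new five-membered ring made up of C1, C7, C5, N3 and C9. C7-C1 drops to a double bond, the carbon-nitrogen triple bond of the ylide is now a double bond in the ring, and the product carries no formal charges.

The two barriers told here count from the separated molecules; in this class two molecules meet at the saddle point; all at B3LYP-D3(BJ)/def2-SVP, geometries and harmonic frequencies too, as ideal gases at 298.15 K and 1 atm each. The Gibbs free energy of activation is the electronic barrier plus the changes in zero-point energy and thermal enthalpy, plus the entropy term, which is minus the temperature times the change in entropy. This step's barrier is 6.8 kcal/mol in electronic energy and 19.6 kcal/mol in free energy: a correction of +12.8 kcal/mol. At the saddle point the two partners travel and tumble as one body; the free motion that is lost shows in the entropy term, +12.4 kcal/mol by itself. Four in five of 167 counted steps of the class show a correction from +11.6 kcal/mol to +13.7 kcal/mol, median +12.6 kcal/mol; this step's correction lies inside that range. Adding 12.6 kcal/mol to the electronic barrier of each of these steps gave the one in free energy to within 1.1 kcal/mol in at least four cases in five: the margin to keep. Here: 6.8 kcal/mol plus 12.6 kcal/mol makes 19.4 kcal/mol, against 19.6 kcal/mol computed: 0.2 kcal/mol apart, inside the margin.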